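A forecaster looking at these two structures would expect neither molecule to be ready for this step. Let us put the step on the board: `[C-:7]#[O+:4].C[C:3](C)=[CH:5][CH2:6]C>>C[C:3](C)([CH:5]=[C:7]=[O:4])[CH2:6]C`. Partner A is `[C-:7]#[O+:4]`, which bears O4 and C7, and partner B is `C[CH2:6][CH:5]=[C:3](C)C`, which bears C3, C5 and C6. We read the changes off the drawing. Two bonds form, C5-C7 and C3-C6, and one breaks, C6-C5. The ethyl group leaves C5 and ends up on C3, next to the two methyl groups. C3-C5 drops to a single bond, C7-O4 drops from a triple to a double bond, and the carbon of carbon monoxide ends up on C5 as the central carbon of a ketene.

The forecaster pictured the ethyl shift as turning C5 into a carbene-like centre. It reasoned that carbon monoxide would be a weak nucleophile toward this alkene. It argued that the strong carbon-carbon single bond and the double bond would both have to be paid for before the new bonds returned anything. The forecaster judged that this payment would set the barrier. It reasoned that carbene-like character at C5 would have to develop before carbon monoxide could bond. The forecaster expected a late transition state from this. It expected the forming C5-C7 to stand at a longer distance than the forming C3-C6.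

Now we go to the calculation, one bond at a time. Take the bond to carbon monoxide: the optimised path has C5-C7 measuring 1.32 Å at the product end of the path, and against that C5-C7 measuring 1.48 Å at the transition state. The forecast of 2.20 Å for C5-C7 came out 0.72 Å too long. The other new bond shows C3-C6 measuring 1.55 Å at the product end of the path and C3-C6 measuring 1.97 Å at the transition state. The forecast of 2.05 Å for C3-C6 came out 0.08 Å too long, which counts as a hit. For the bond that breaks we write down C6-C5 measuring 1.50 Å at the reactant end of the path and C6-C5 measuring 1.78 Å at the transition state. The migrating carbon sits between its two neighbours, and C6-C5 at the transition state, 1.78 Å, is shorter than C3-C6, 1.97 Å.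

Lengths alone leave open how far each bond has come, so we need our terms on the board: bond orders are Wiberg bond orders in the IAO basis and charges are IAO charges, at B3LYP-D3(BJ)/def2-SVP. Bond by bond, C5-C7 stands at 68% of its change in bond order at the transition state, C3-C6 stands at 47% of its change in bond order and C6-C5 stands at 47% of its change in bond order. Over the whole set, the three forming and breaking bonds have made 54% of their change in bond order on average, with a synchronicity of 0.87 at the transition state. The blind forecast that the transition state would be late does not hold: the transition state is central. Along the path the bonds change in one stage.

What about the two partners at that point? On the orbitals, the gap from the HOMO of partner A to the LUMO of partner B at B3LYP-D3(BJ)/def2-SVP, 10.9 eV, is larger than the gap from the HOMO of partner B to the LUMO of partner A at B3LYP-D3(BJ)/def2-SVP, 5.5 eV. On the charge, partner B has given up 0.32 e of charge at the transition state.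

Now the energies, and our convention comes with them: barriers are counted from the complex of the two partners; unless something else is named they are given in electronic energy, in the gas phase, at ωB97M-V/def2-TZVP//B3LYP-D3(BJ)/def2-SVP. We start with what it costs each partner to reach its shape at the saddle point: the electronic distortion energy of partner A at B3LYP-D3(BJ)/def2-SVP in the gas phase, 7.4 kcal/mol, is smaller than that of partner B, 91.4 kcal/mol. Set against those costs stands an electronic interaction energy of -19.3 kcal/mol between the two distorted partners at the transition state at B3LYP-D3(BJ)/def2-SVP in the gas phase. Between the ends of the path we then note a reaction energy of 0.3 kcal/mol in electronic energy between the minima at the two ends of the path at ωB97M-V/def2-TZVP//B3LYP-D3(BJ)/def2-SVP in the gas phase. That leaves the height of the climb itself, which we follow across the methods on the board: keeping the structures of the saddle point and of the minima on both sides as B3LYP-D3(BJ)/def2-SVP gave them, the barrier in electronic energy above the complex of the two partners in the gas phase is 82.6 kcal/mol at B3LYP-D3(BJ)/def2-SVP, 89.5 kcal/mol at M06-2X/def2-TZVP and 90.0 kcal/mol at ωB97M-V/def2-TZVP. The blind forecast of 58.0 kcal/mol for the barrier in electronic energy above the complex of the two partners at ωB97M-V/def2-TZVP//B3LYP-D3(BJ)/def2-SVP in the gas phase came out 32.0 kcal/mol too low.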